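What sits on the reacting atoms? The reaction as drawn is `CC(=O)[N-:2]/[N+:6](C)=[N:7]/C.C[Se][CH:9]=[CH2:8]>>C[Se][C@@H:9]1[N:2](C(C)=O)[N:6](C)[N:7](C)[CH2:8]1`. In the chain of three nitrogens, N2 carries the formal negative charge and an acetyl group. The central N6 carries the formal positive charge and a methyl group, and N7, joined to N6 by a double bond, carries a methyl group of its own. In the alkene, C9 holds a hydrogen and a selenium atom that bears a methyl group, while C8 is a methylene end.

Which atoms of the chain can take up the alkene? The two ends, N2 and N7, each have one neighbour inside the chain, and the alkene offers two carbons. Linking end to end closes a ring from three nitrogens and two carbons.

Which end goes to which carbon? The product settles this: N2 is bonded to C9, and N7 is bonded to C8. The nitrogen with the acetyl group therefore stands next to the carbon with the selenium, and the methylene end stands next to N7. Two bonds form in the same step.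

What becomes of the bonds already present? N7-N6 drops to a single bond and C8-C9 drops to a single bond, while N6-N2 is drawn single on both sides. The product `C[Se][C@H]1CN(C)N(C)N1C(C)=O` is a ring of five atoms with no double bond inside it and no formal charge on it.

What stays as it was? The acetyl group remains on N2, the methyl groups remain on N6 and N7, and the selenium remains on C9 with its methyl group. C9 now carries four different substituents: selenium, N2, C8 and hydrogen.

What shape does the saddle point take? There the reacting atoms N2, N6, N7, C8 and C9 form a ring of five atoms, and the transition state is endo.

How high is the pass to this saddle point?

No structure was relaxed in a solvent: each number there rests on single points at the gas-phase geometries and is set against the gas phase; energies are electronic, at B3LYP-D3(BJ)/def2-SVP, the barrier counted from the complex of the two partners; 0.5 kcal/mol or less counts as about the same. The calculation gives the step a barrier of 12.1 kcal/mol in the gas phase.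

With the conductor-like model, acetonitrile raises the barrier by 1.4 kcal/mol; toluene raises it by 0.8 kcal/mol. With SMD, acetonitrile raises the barrier by 1.1 kcal/mol; toluene raises it by 0.1 kcal/mol: the second counts as about the same as in the gas phase. For toluene SMD leaves the barrier 0.7 kcal/mol below the conductor-like model's, the larger of the two gaps between the models.

The charges are IAO charges. The labelled atoms are the three nitrogens N2, N6 and N7 of the chain and the two alkene carbons C8 and C9; at them N7-C8 and N2-C9 form, and N7-N6 and C8-C9 each drop to a single bond. At the transition state the labelled atoms bear 0.30 e less charge, signs aside, than at the reactant end of the path. Take 100 steps computed alike whose labelled atoms bear over 0.10 e less charge, signs aside, at the transition state: acetonitrile in the conductor-like model lowers the barrier in 31 of them, leaves it about the same in 35 and raises it in 34; this step is among the 34 with the higher barrier; in SMD acetonitrile raises this step's barrier.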